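Two molecules, `[CH:7]#[N+:2][NH-:6]` and `CCC/[CH:8]=[CH:3]/C`, are the starting structures of both paths, and the paths differ in which atoms pair up. The molecule with the two nitrogens is a chain of three heavy atoms: C7 carries a triple bond to N2, N2 bears a positive formal charge, and N6, at the other end, bears a negative one. The other molecule has one double bond, C8-C3, with a propyl chain on C8 and a methyl group on C3. C7 can bond to either carbon of that double bond, and N6 then bonds to the other.

Path 2 is drawn as `[CH:7]#[N+:2][NH-:6].CCC/[CH:8]=[CH:3]/C>>CCC[C@@H:8]1[CH:7]=[N:2][NH:6][C@H:3]1C`, with C7-C8 and N6-C3 as its two new bonds. Path 1 is drawn as `[CH:7]#[N+:2][NH-:6].CCC/[CH:8]=[CH:3]/C>>CCC[C@H:8]1[NH:6][N:2]=[CH:7][C@@H:3]1C`, with C7-C3 and N6-C8 as its two new bonds. Each product holds a ring of five atoms: `CCC[C@@H:8]1[CH:7]=[N:2][NH:6][C@H:3]1C` on path 2 and `CCC[C@H:8]1[NH:6][N:2]=[CH:7][C@@H:3]1C` on path 1. In both drawings C8-C3 drops to a single bond, C7-N2 goes from a triple bond to a double bond, and N2 stays between C7 and N6. In the ring of path 2, C3 stands between N6 and C8, and C8 stands between C3 and C7. In the ring of path 1, C8 stands between N6 and C3, and C3 stands between C8 and C7. The propyl chain and the methyl group thus trade places in the ring.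

Several questions are open. How long is each new bond at the saddle point of each path? How high does each barrier stand, and how far apart do the two barriers lie?

In each transition state the reacting atoms form a ring of five atoms. Pairing C7 with C8 gives a saddle point with C7-C8 at 2.28 Å and N6-C3 at 2.45 Å at the transition state of path 2. The crossed pairing of C7 with C3 gives one with C7-C3 at 2.27 Å and N6-C8 at 2.47 Å at the transition state of path 1.

For the energies of these two saddle points, here the level is ωB97M-V/def2-TZVP//B3LYP-D3(BJ)/def2-SVP in the gas phase, energies are told in electronic energy and a barrier is measured from the separated molecules, save where something else is named. Both paths start from one pair of molecules, and the barrier in electronic energy above the separated molecules at ωB97M-V/def2-TZVP//B3LYP-D3(BJ)/def2-SVP in the gas phase on path 2, 9.9 kcal/mol, and that on path 1, 9.7 kcal/mol, are about the same. How far apart do the two barriers lie? The barrier in electronic energy above the separated molecules at ωB97M-V/def2-TZVP//B3LYP-D3(BJ)/def2-SVP in the gas phase of path 1 and that of path 2 lie 0.2 kcal/mol apart, which counts as about the same. On the choice between the two pairings, path 1 and path 2 lie too close to name a winner. At the other end of each path stand the two ring products, and the reaction energy in electronic energy between the separate, relaxed molecules of the two sides at ωB97M-V/def2-TZVP//B3LYP-D3(BJ)/def2-SVP in the gas phase on path 2, -67.8 kcal/mol, and that on path 1, -68.1 kcal/mol, are about the same.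

The electron distribution at the two saddle points comes next, and bond orders are Wiberg bond orders in the IAO basis and charges are IAO charges, at B3LYP-D3(BJ)/def2-SVP. Where along its path does each saddle point stand? The transition state is early in both paths. For the two ends of the three-atom chain, the two paths are about the same in the charge on C7 and the charge on N6, all at the transition state. The carbons of the old double bond remain to compare. With C7 bonding to C8, these atoms carry a charge of -0.15 e on C8 at the transition state of path 2 and a charge of -0.11 e on C3. With C7 bonding to C3, they carry a charge of -0.14 e on C3 at the transition state of path 1 and a charge of -0.12 e on C8.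

One further pair of barriers remains, and the barrier in electronic energy above the separated molecules at B3LYP-D3(BJ)/def2-SVP in the gas phase on path 2, 6.6 kcal/mol, and that on path 1, 6.5 kcal/mol, are about the same.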